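`CC(C)/[CH:5]=[S+:6]/[O-:3].C1CC1[CH:8]=[CH2:2]>>CC(C)[C@@H:5]1[S:6][O:3][C@H:8](C2CC2)[CH2:2]1`

`CC(C)/[CH:5]=[S+:6]/[O-:3].Fc1cccc([CH:8]=[CH2:2])c1>>CC(C)[C@@H:5]1[S:6][O:3][C@H:8](c2cccc(F)c2)[CH2:2]1`

Read from left to right, both reactions drawn here are of one class: each is a 1,3-dipolar cycloaddition of a sulfine (a thiocarbonyl oxide) to an alkene.

The cyclopropyl member and the 3-fluorophenyl member share their dipole, a sulfine in which C5 carries an isopropyl group and one hydrogen and is double-bonded to S6. S6 bears the formal positive charge and a single bond to O3, which bears the formal negative charge. Both alkenes also share their core: a terminal methylene carbon, C2, double-bonded to C8, which carries one hydrogen and one further group. In both reactions two bonds form, C5-C2 and O3-C8. The bond C5-S6 drops to a single bond, and C2-C8 drops to a single bond. The drawing shows no bond breaking. The formal charges are gone in the products, where S6 is a neutral sulfur between C5 and O3. The one group that changes is the substituent on C8, an atom of the new bond O3-C8. In the cyclopropyl member it is a saturated three-membered carbon ring, joined to C8 through one ring carbon. In the 3-fluorophenyl member it is a benzene ring, joined to C8 through one ring carbon, with fluorine at the meta position to that carbon. Each product is a saturated five-membered ring running C5, S6, O3, C8, C2, with the isopropyl group on C5, the changed group on C8, and the methylene carbon C2 between them.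

Both members' barriers are counted from the separated molecules; every barrier below is an electronic energy in the gas phase; the energies at both levels rest on the geometries optimised at B3LYP-D3(BJ)/def2-SVP; no lower barrier is named where the two lie within 1.0 kcal/mol. Each member's transition state is the endo one; the exo paths are not compared here. At B3LYP-D3(BJ)/def2-SVP the calculation gives 8.1 kcal/mol for the cyclopropyl member and 4.0 kcal/mol for the 3-fluorophenyl member: the two lie 4.1 kcal/mol apart, and the 3-fluorophenyl member has the lower barrier. The barriers at ωB97M-V/def2-TZVP are 20.1 kcal/mol for the cyclopropyl member and 15.7 kcal/mol for the 3-fluorophenyl member; between the two lies a gap of 4.4 kcal/mol, the 3-fluorophenyl member being the lower. With the change of level the cyclopropyl member's barrier moves by +12.0 kcal/mol and the 3-fluorophenyl member's by +11.7 kcal/mol: the gap (the 3-fluorophenyl member's barrier less the cyclopropyl member's) goes from -4.1 kcal/mol to -4.4 kcal/mol and so moves by 0.3 kcal/mol. Over 436 counted pairs, made of 356 reactions of this class, a single barrier moves by a median of 11.6 kcal/mol, the gap of a pair by a median of 0.7 kcal/mol, signs left aside; eight of ten gaps keep within 1.1 kcal/mol; among the 297 pairs with a called gap at B3LYP-D3(BJ)/def2-SVP the order is the same at ωB97M-V/def2-TZVP for 249, the other way round for none and too close to call for 48; this pair is among those counted. If a further pair of this class is in question, the gap at ωB97M-V/def2-TZVP is usually found within 1.1 kcal/mol of the gap at B3LYP-D3(BJ)/def2-SVP; a single barrier is another matter: its median move, 11.6 kcal/mol, is at least twice the gap's, 0.7 kcal/mol; how true either level is lies outside these numbers. The gap of this pair moves by 0.3 kcal/mol, which lies within the 1.1 kcal/mol of eight in ten; and the order stands: the lower barrier is the 3-fluorophenyl member's at B3LYP-D3(BJ)/def2-SVP and at ωB97M-V/def2-TZVP.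

How often such an estimate holds was counted on some computed cases of the class; for further cases it may hold less often.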